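In the step `CC(=O)Oc1ccc[c:4](-[c:2]2[n:8][o:6][c:9](=O)[o:1]2)c1>>CC(=O)Oc1ccc[c:4]([N:8]=[C:2]=[O:1])c1.O=[C:9]=[O:6]`, the bond C4-N8 has to form, and the bonds C4-C2, N8-O6 and C9-O1 have to break. As drawn, from left to right, this step is a loss of carbon dioxide from a dioxazolone to an isocyanate (the Lossen type). The reactant is a benzene ring with two substituents in a meta relationship: an acetate ester group, and a five-membered heterocycle that holds two oxygen atoms, one nitrogen atom and two carbon atoms in the ring, with one further oxygen atom as a carbonyl group outside it. In this heterocycle C2 carries the benzene carbon C4 and is bonded to N8 and O1; N8 is bonded to O6, and C9 stands between O6 and O1 and bears the carbonyl oxygen. The product side holds two separate molecules. One is the isocyanate, in which the benzene ring carries a chain of N8, C2 and O1, with N8 attached to C4. The other is carbon dioxide, made up of C9, O6 and the carbonyl oxygen of the heterocycle. C2-O1 rises to a double bond, and O6-C9 rises to a double bond. C2 and C9 each end with two double bonds and no other bond. The ester group stands on the ring carbon next but one to C4, and both ring neighbours of C4 carry hydrogen. None of C2, N8, O1, O6 and C9 carries hydrogen. The energies are electronic, in the gas phase; by reaction energy is meant the difference between the separate, relaxed molecules of the two sides; the two levels differ in how the energy is computed, not in the structures: the geometries are those of B3LYP-D3(BJ)/def2-SVP. This step's reaction energy is -41.2 kcal/mol at B3LYP-D3(BJ)/def2-SVP and -45.3 kcal/mol at B3LYP-D3(BJ)/def2-TZVP: the reaction energy shifts by -4.1 kcal/mol. Within the class, over 256 counted steps, the median shift is -3.9 kcal/mol and eight of ten fall between -4.5 kcal/mol and -3.5 kcal/mol; among those counted, this step lies inside that span. With a further step of this class in hand, the class's rule gives that step's reaction energy at B3LYP-D3(BJ)/def2-TZVP as the one at B3LYP-D3(BJ)/def2-SVP less 3.9 kcal/mol, give or take 0.6 kcal/mol (how far that span reaches from its median); that margin is on the change of level alone. For this step the rule yields -41.2 kcal/mol less 3.9 kcal/mol, that is -45.1 kcal/mol; the calculation at B3LYP-D3(BJ)/def2-TZVP has -45.3 kcal/mol; the difference, 0.2 kcal/mol, is inside the margin.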